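What do people mean by "the barrier" of this reaction, when one saddle point seems to carry several numbers?

Take the reaction as drawn: `C#CC[N:3](CCCCOc1cc2c(C(=O)CCO2)cc1)C.[CH3:8][Cl:7]>>c12cc(OCCCC[N+:3]([CH3:8])(C)CC#C)ccc2C(=O)CCO1.[Cl-:7]`. N3 bears three carbon groups: a methyl group, a methylene that carries the terminal alkyne, and a chain of four methylene groups joined through an ether oxygen to a benzene ring. That ring is fused to a six-membered ring holding a ketone and a ring oxygen. The partner offers C8, a methyl carbon with three hydrogens and Cl7 on it. In the product N3 bears four carbon groups and a formal positive charge, and Cl7 stands alone as chloride: N3-C8 forms and C8-Cl7 breaks.

In kind, the step is a displacement of halide from an alkyl halide by a tertiary amine.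

How high is the saddle point between these two sides? In which kind of energy is that height told, and above what? Each of those questions has its own answer, so let us fix one convention and then vary it.

For our shared convention, barriers count from the isolated molecules, in gas-phase electronic energy, save where noted. Structures and energies were computed with a neural network potential, OrbMol v2. The saddle point of this step has a barrier of 26.6 kcal/mol above the separate molecules, in electronic energy. The barrier comes from a single initial conformer.

Now the kind of energy. The treatment of low modes after Grimme gives each vibration an entropy between that of a harmonic oscillator and that of a free rotor, the closer to the rotor the softer the vibration, while zero-point energy and enthalpy stay harmonic. On the scale of free energy (low modes treated after Grimme, 1 atm and 298 K), the barrier counted from the isolated molecules is 13.2 kcal/mol above its value in electronic energy. The saddle point then shows a barrier of 39.8 kcal/mol above the separate molecules, in free energy.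

Next, the zero. Two partners offer two choices: the molecules apart, or the pair that they form. The electronic barrier is 4.3 kcal/mol higher from the complex of both partners than from the separated molecules. The saddle point has a barrier of 30.9 kcal/mol above the complex of both partners, in electronic energy. Turning to the other kind of energy, the step shows a barrier of 33.5 kcal/mol above the complex of both partners, in free energy. The potential approximates ωB97M-V in def2-TZVPD.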